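A: We begin at the reactant end of the path, with every bond as drawn on the left: `N#Cc1cccc([N+:9](=[CH2:5])[CH-:3]/[CH:1]=[CH:6]\[CH3:8])c1>>N#Cc1cccc([N:9]([CH3:5])/[CH:3]=[CH:1]\[CH:6]=[CH2:8])c1`

B: Which atoms carry the formal charges on that left side?

A: N9 carries the positive charge and C3 the negative one. N9 also holds the benzene ring with its cyano group, and it is joined to the methylene carbon C5 by a double bond.

B: And the rest of the chain from C3?

A: C3 is bonded to C1, C1 is joined to C6 by a double bond, and C6 bears the methyl carbon C8, which holds H8.

B: What differs on the right side?

A: The former H8 sits on C5 there, so H8-C5 forms and H8-C8 breaks. N9-C5 drops to a single bond, and N9 and C3 carry no formal charge. C1-C3 rises to a double bond, C6-C1 drops to a single bond, and C8-C6 rises to a double bond.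

B: Which atoms lie between the carbon that gives up H8 and the carbon that takes it?

A: C6, C1, C3 and N9.

A: The step drawn here, read from left to right, is a [1,6] shift of hydrogen from a methyl group, cis to the dipole on the far carbon of the vinyl group, to the methylene end of a vinyl azomethine ylide, giving an N-methyl-1-aminodiene.

B: On what footing do we follow it?

A: What follows is electronic energy at B3LYP-D3(BJ)/def2-SVP in the gas phase, with each barrier counted from the minimum at the reactant end of the path, wherever nothing else is named. Alongside that, the bond orders are of Wiberg's kind, in the IAO basis.

B: Where do H8-C5 and H8-C8 stand to begin with?

A: The point at 3% of the stretch of the path in which the bonds change has an electronic energy at B3LYP-D3(BJ)/def2-SVP in the gas phase of 0.8 kcal/mol above the minimum at the reactant end of the path, with 1.92 Å for H8-C5 (bond order 0.11), 1.13 Å for H8-C8 (0.84).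

B: Where does the transition state lie?

A: The transition state is reached at 32% of the stretch of the path in which the bonds change. At the transition state the two forming and breaking bonds stand, on average, at 28% of their change in bond order; under 40% counts as early and over 60% as late, so it is early; the per cent of the stretch measures something else, the place on the way.

B: How high does it stand?

A: The calculation gives a barrier of 2.4 kcal/mol above the minimum at the reactant end of the path, in electronic energy at B3LYP-D3(BJ)/def2-SVP in the gas phase. Beside it stands a barrier of 4.9 kcal/mol above the minimum at the reactant end of the path, in electronic energy at ωB97M-V/def2-TZVP//B3LYP-D3(BJ)/def2-SVP in the gas phase. The path has a single stage.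

B: Further along the path, where do H8-C5 and H8-C8 stand?

A: Looking at those two bonds, the point at 48% of the stretch of the path in which the bonds change has an electronic energy at B3LYP-D3(BJ)/def2-SVP in the gas phase of 2.6 kcal/mol below the minimum at the reactant end of the path, with 1.32 Å for H8-C5 (bond order 0.61), 1.47 Å for H8-C8 (0.33). The point at 48% of that stretch is not the path's end: its energy stands 24.7 kcal/mol above the minimum at the product end of the path. The step carries a -27.3 kcal/mol reaction energy between the minima at the two ends of the path, in electronic energy at B3LYP-D3(BJ)/def2-SVP in the gas phase.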